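`CO[C:9]1=[N:8][C@H:5](OC(F)(F)F)[CH2:4]1>>CO[C:9](/[N:8]=[CH:5]/OC(F)(F)F)=[CH2:4]`

`CO[C:9]1=[N:8][C@H:5](C2OCCO2)[CH2:4]1>>CO[C:9](/[N:8]=[CH:5]/C1OCCO1)=[CH2:4]`

The two reactions drawn here belong to one class: read from left to right, each is a four-electron ring opening of a 1-azetine.

What stays the same in both is the core: the trifluoromethoxy member and the 1,3-dioxolan-2-yl member each start from a four-membered ring of one nitrogen and three carbons. Walk round that ring and C9 carries a methoxy group and a double bond to N8, N8 is singly bonded to C5, C5 carries one hydrogen and the varied group, and C4 is a methylene carbon bonded to both C5 and C9. In both reactions C4-C5 breaks and the ring opens. In the same step, C4-C9 rises to a double bond, N8-C5 rises to a double bond, and C9-N8 drops to a single bond. The one thing changed is the group on C5, an atom of the bond that breaks. In the trifluoromethoxy member that group is attached through oxygen, and the oxygen carries a carbon with three fluorines. In the 1,3-dioxolan-2-yl member it is attached through the carbon between the two oxygens of a saturated five-membered ring. Each product is an open chain running C4, C9, N8, C5, with a methylene end at C4, the methoxy group still on C9 and the varied group still on C5.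

The two barriers have the same kind of zero: the reactant at its lowest located minimum; at 1.0 kcal/mol or less a gap counts as too close to call; each structure is the one optimised in the gas phase, with the solvent model added by a single-point calculation; the barriers are given in electronic energy, all of them at B3LYP-D3(BJ)/def2-SVP. In the gas phase, the trifluoromethoxy member has a barrier of 29.2 kcal/mol and the 1,3-dioxolan-2-yl member one of 38.1 kcal/mol; between the two lies a gap of 8.9 kcal/mol, the trifluoromethoxy member being the lower. The trifluoromethoxy member's barrier stands at 31.1 kcal/mol and the 1,3-dioxolan-2-yl member's at 38.0 kcal/mol in a conductor-like polarizable continuum model of acetonitrile; the trifluoromethoxy member's is the lower by 6.9 kcal/mol. From the gas phase to the conductor-like model of acetonitrile the trifluoromethoxy member's barrier moves by +1.9 kcal/mol and the 1,3-dioxolan-2-yl member's by -0.1 kcal/mol; the 1,3-dioxolan-2-yl member's barrier less the trifluoromethoxy member's makes a gap of +8.9 kcal/mol before the change and of +6.9 kcal/mol after, a move of 2.0 kcal/mol. For the 399 pairs counted in this class, which 336 reactions make up, 0.4 kcal/mol is the median size of a barrier's move and 0.4 kcal/mol that of a gap's; eight of ten gaps move by 0.9 kcal/mol or less; counted over the 266 pairs whose gap is called in the gas phase: the same order in the conductor-like model of acetonitrile in 248, the other order in none, too close to call in 18; the count takes in this pair too. When a further pair of the class is taken up, the gap in the gas phase carries over to the conductor-like model of acetonitrile as it is, within 0.9 kcal/mol in eight cases of ten; a barrier's own median move, 0.4 kcal/mol, does not exceed a gap's 0.4 kcal/mol; none of these numbers says how accurate the continuum model is. Worked on this pair: a move of 2.0 kcal/mol, beyond the allowance of 0.9 kcal/mol; the trifluoromethoxy member has the lower barrier in the gas phase and in the conductor-like model of acetonitrile alike: the order holds.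

How often such an estimate holds was counted on some computed cases of the class; for further cases it may hold less often.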